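`F[C:3]1=[C:7](c2cccnc2)[O:9][C:5](=[O:1])[C:4]1=[O:10]`

A: Read the ring before anything else. It has five atoms: O9, C5, C4, C3 and C7. C5 carries O1 as a carbonyl oxygen, and C4 next to it carries O10 in the same way. C3 bears the fluorine. C7 bears the pyridyl ring and is double-bonded to C3. O9 is the ring oxygen, joined to C7 and C5.

B: And the step as drawn?

A: It is drawn as `F[C:3]1=[C:7](c2cccnc2)[O:9][C:5](=[O:1])[C:4]1=[O:10]>>[O+:1]#[C-:5].F[C:3]([C:7](c1cccnc1)=[O:9])=[C:4]=[O:10]`. The step drawn here, read from left to right, is a loss of carbon monoxide from a furan-2,3-dione to an alpha-oxoketene.

B: Which bonds have to go?

A: O9-C5 and C5-C4 break, so C5 leaves with O1 as carbon monoxide. C3-C7 drops to a single bond, while C4-C3 and O9-C7 each rise to a double bond and C5-O1 rises to a triple bond.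

B: What would one expect from the structures alone?

A: The forecaster reasoned that the bond between the two carbonyl carbons C5 and C4 would be the weak one. O9-C5 was expected to keep partial double-bond character from the lone pair on O9. So C5-C4 should stretch first, and O9-C5 should lengthen only once the carbon-carbon bond was essentially gone. The forecaster pictured one transition state on a path with two recognizable stages. It expected that transition state around the middle of the coordinate. C5-C4 should be largely broken there and O9-C5 still partly intact. The forecaster reasoned that this loss would need forcing heat, and it guessed a figure for the barrier.

B: Then follow the path. Which conventions apply?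

A: Energies are given in electronic energy at B3LYP-D3(BJ)/def2-SVP in the gas phase and a barrier is counted from the minimum at the reactant end of the path, unless something else is named. Bond orders are Wiberg bond orders in the IAO basis.

B: What do O9-C5 and C5-C4 look like at a first point on the path?

A: Once 25% of the stretch of the path in which the bonds change lies behind, the electronic energy at B3LYP-D3(BJ)/def2-SVP in the gas phase has come to 25.4 kcal/mol above the minimum at the reactant end of the path; O9-C5 measures 1.87 Å (bond order 0.47), C5-C4 measures 1.75 Å (0.70).

B: Do O9-C5 and C5-C4 change together or one after the other?

A: The blind forecast that C5-C4 would change before O9-C5 along the path does not hold: along the path O9-C5 changes before C5-C4. O9-C5 reaches half of its change at 24% of the stretch of the path in which the bonds change, and C5-C4 reaches half of its change at 45% of that stretch.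

B: And the overall shape of the path?

A: The blind forecast that the path would run in two stages does not hold: along the path the bonds change in one stage.

B: Where does the transition state lie?

A: 62% of the stretch of the path in which the bonds change lies before the transition state. The blind forecast that the transition state would be central does not hold: early or late is judged here by the bond orders: on average the two breaking bonds have come 79% of their way at the transition state (early under 40%, late over 60%), which makes it late; the place on the way, in per cent of the stretch, is a second measure.

B: How high is the transition state?

A: The calculation finds a 32.6 kcal/mol barrier above the minimum at the reactant end of the path, in electronic energy at ωB97M-V/def2-TZVP//B3LYP-D3(BJ)/def2-SVP in the gas phase. The path's own profile shows a 35.2 kcal/mol barrier above the minimum at the reactant end of the path, in electronic energy at B3LYP-D3(BJ)/def2-SVP in the gas phase. The blind forecast of 33.0 kcal/mol for the barrier in electronic energy above the minimum at the reactant end of the path at B3LYP-D3(BJ)/def2-SVP in the gas phase turned out 2.2 kcal/mol too low.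

B: What do O9-C5 and C5-C4 look like on the far side of the saddle point?

A: Once 98% of the stretch of the path in which the bonds change lies behind, the electronic energy at B3LYP-D3(BJ)/def2-SVP in the gas phase has come to 33.2 kcal/mol above the minimum at the reactant end of the path; O9-C5 measures 2.52 Å (bond order 0.07), C5-C4 measures 2.71 Å (0.05). From the point at 98% of that stretch the energy has 5.4 kcal/mol yet to fall to the minimum at the product end of the path. The step carries a reaction energy that comes to 27.8 kcal/mol between the minima at the two ends of the path, in electronic energy at B3LYP-D3(BJ)/def2-SVP in the gas phase.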